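`CC(=O)[N-:4][N+:2](C)=[CH2:5].CC(=O)N[CH:3]=[CH2:8]`

Two bonds have to be made, C5-C8 and N4-C3. C5-N2 drops to a single bond, and C8-C3 drops to a single bond.

Look at where these atoms stand in the two partners. One partner is `CC(=O)[N-:4][N+:2](C)=[CH2:5]`. In it N4 bears an acetyl group and a formal negative charge, while N2 bears a methyl group and a formal positive charge and is doubly bonded to the methylene end C5. The other partner is `CC(=O)N[CH:3]=[CH2:8]`, in which C3 bears an acetylamino group and is doubly bonded to the methylene end C8. Both C5 and C8 are methylene ends, so the new bond C5-C8 joins the two partners end to end. The new bond N4-C3 joins the charged nitrogen to the carbon with the acetylamino group.

The product is `CC(=O)N[C@H:3]1[N:4](C(C)=O)[N:2](C)[CH2:5][CH2:8]1`, and it holds a five-membered ring. Three of the ring atoms come from one partner and two from the other. In the product neither N4 nor N2 carries a formal charge. The transition state treated here has the exo shape.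

Three things are open. Where along the path does the transition state lie? How high is it? And do C5-C8 and N4-C3 change together, or one after the other?

To follow the path, energies and bond orders have to be given a meaning. What follows is electronic energy at B3LYP-D3(BJ)/def2-SVP in the gas phase wherever nothing else is named, with each barrier counted from the complex of the two partners. For the bonds, by bond order is meant the Wiberg bond order in the IAO basis, by charge the IAO charge.

Start on the way up, and watch the gap between C5 and C8 and the gap between N4 and C3. At 25% of the stretch of the path in which the bonds change the electronic energy at B3LYP-D3(BJ)/def2-SVP in the gas phase is 4.8 kcal/mol above the complex of the two partners, with C5-C8 at 2.28 Å (bond order 0.29), N4-C3 at 2.57 Å (0.14).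

Where, then, is the top of the climb? The transition state lies at 28% of the stretch of the path in which the bonds change. As for its character, judged by how far the bond changes have come, the transition state is early.

And how high is that top? The calculation gives a barrier of 4.9 kcal/mol in electronic energy above the complex of the two partners at B3LYP-D3(BJ)/def2-SVP in the gas phase. Beside it stands a barrier of 8.1 kcal/mol in electronic energy above the complex of the two partners at ωB97M-V/def2-TZVP//B3LYP-D3(BJ)/def2-SVP in the gas phase.

Which of the two new bonds has come further at the saddle point? C5-C8 is further along than N4-C3 at the transition state.

Now move on toward the product end and look at the same two gaps, which belong to the ring that is closing. At 75% of the stretch of the path in which the bonds change the electronic energy at B3LYP-D3(BJ)/def2-SVP in the gas phase is 17.9 kcal/mol below the complex of the two partners, with C5-C8 at 1.57 Å (bond order 0.95), N4-C3 at 2.02 Å (0.57).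

That leaves the sequence of the two bonds. Do they change together, or one after the other? In the calculation, along the path C5-C8 changes before N4-C3. How is that spread over the path? C5-C8 reaches half of its change at 37% of the stretch of the path in which the bonds change, and N4-C3 reaches half of its change at 66% of that stretch. Is there an intermediate between the two? Overall, the path runs in one stage.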